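What happens in this step, and how much does its barrier depend on the kind of calculation we use?

Let us begin with the groups on the reacting atoms in the step as drawn: `CN(C)[C:5](=[CH2:9])[CH2:3][S@@+:4](C)[CH2-:2]>>CN(C)[C:5]([CH2:9][CH2:2][S:4]C)=[CH2:3]`. C5 carries a dimethylamino group. C5 also holds a double bond to C9, a bare methylene end, and a single bond to C3, a methylene group that leads to sulfur. S4 bears three carbons, namely C3, a methyl group and C2, and it has a formal positive charge. C2 is a methylene carbon with a formal negative charge, right next to S4. The two charges cancel, and the molecule is neutral overall. The drawing also gives S4 a defined configuration.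

As drawn, from left to right, this step is a [2,3]-sigmatropic rearrangement of an allylic sulfonium or ammonium ylide.

Now take the bonds one by one. In the reactant, C2 and C9 are linked only through the path over S4, C3 and C5. The C9-C2 bond forms, and the C3-S4 bond breaks. The C5-C3 bond rises to a double bond, and the C9-C5 bond drops to a single bond. C2 stays attached to S4 on both sides of the drawing. At the saddle point, the reacting atoms C2, S4, C3, C5 and C9 form a ring of five atoms. The product, `[CH2:3]=[C:5]([CH2:9][CH2:2][S:4]C)N(C)C`, has a new two-carbon link, C9-C2, between C5 and S4. S4 is now a neutral sulfur bearing the methyl group and C2, and C3 is a terminal methylene on C5.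

Electronic energies in the gas phase, barriers from the reactant at its lowest located minimum; both levels on geometries from B3LYP-D3(BJ)/def2-SVP. 1.6 kcal/mol at B3LYP-D3(BJ)/def2-SVP, 6.7 kcal/mol at ωB97M-V/def2-TZVP: this step's barrier moves by +5.1 kcal/mol between the two. The class's own record, 31 steps computed alike: a median move of +6.3 kcal/mol, eight of ten from +4.0 kcal/mol to +8.8 kcal/mol: this step lies inside that span. In eight of ten or more of these steps the class's median, added to the barrier at B3LYP-D3(BJ)/def2-SVP, gave the barrier at ωB97M-V/def2-TZVP to within 2.5 kcal/mol: on a next step of the class computed alike allow for that much. For this step the sum is 7.9 kcal/mol and the barrier at ωB97M-V/def2-TZVP 6.7 kcal/mol: 1.2 kcal/mol apart, within the allowance; without the median added the miss is 5.1 kcal/mol; this step is itself among the 31 steps counted.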